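Put yourself where the forecaster stood. It could see the structures, the bonds that change, the level and the medium, and it could see no number from the calculation. Take the reaction as drawn: `n1[n+]([O-])[c:6]([Cl:9])c(Br)n1-c1ccccc1.[O-:7][c:3]1ccccc1>>c1(ccccc1)-n1c(Br)[c:6]([O:7][c:3]2ccccc2)[n+]([O-])n1.[Cl-:9]`. On the left, the phenoxide oxygen O7 sits on C3, and C6 of the substrate bears Cl9. On the right, O7 is bonded to both C3 and C6, and Cl9 is chloride. So C6-O7 forms and C6-Cl9 breaks. The change drawn is an attack of an anion at an aromatic carbon that bears a halogen.

What should you expect from the structures alone? The forecaster reasoned that the positively charged ring nitrogen would make C6 the most electrophilic carbon. It reasoned that the negative charge on the oxide oxygen would repel the incoming phenoxide oxygen. The forecaster judged that a five-membered ring would delocalise the added charge poorly. It concluded that a stable addition intermediate would be unlikely, and that one saddle point should cover both the arrival of oxygen and the loss of chlorine. The forecaster reasoned that the anion would first bind to the ring, and that this binding would add to the climb. It expected the barrier to reflect that lost binding, the repulsion from the oxide and the ring's activation.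

And the saddle point? Phenoxide should be a stabilised, rather soft nucleophile, so the forecaster expected the oxygen to lie well beyond a normal single bond from C6. It expected C6-Cl9 to be stretched, with substantial bonding retained and chloride departure only partly advanced.

Now to the calculation. Both energies and geometries rest on a neural network potential named OrbMol v2. The measure is gas-phase electronic energy, from the two partners' complex.

How high is the climb? The calculation yields a 21.9 kcal/mol barrier. The blind guess of 14.0 kcal/mol for the barrier lay 7.9 kcal/mol too low. Next comes a -20.2 kcal/mol reaction energy, from start to end of the path, where the products remain together as one complex. Only one starting conformer and arrangement of the partners was followed.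

Before you look at the bonds, one definition: GFN2-xTB supplied charges and Wiberg bond orders. Where has the charge gone? The phenoxide has given up electron density at the transition state, and the substrate has taken up electron density at the saddle point.

Take the forming bond. The product shows C6-O7 of length 1.34 Å at the path's end, and the saddle point shows a C6-O7 length of 1.69 Å at the saddle. The guess of 1.85 Å for C6-O7 was 0.16 Å too long. What do the bond orders say around O7? The saddle point has a bond order of 0.58 for C6-O7, alongside a bond order of 1.12 for C3-O7.

That leaves the breaking bond. Its saddle point carries a bond order of 0.87 for C6-Cl9. The reactant shows C6-Cl9 measuring 1.68 Å at the path's start, and the saddle point shows C6-Cl9 measuring 1.79 Å in the transition state. The forecast of 2.10 Å for C6-Cl9 was 0.31 Å too long. The potential mimics ωB97M-V with def2-TZVPD. A shift fitted to DFT on similar steps lowered the energy of the saddle point by three tenths of a kcal/mol.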